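Four bonds change in `C[C:9](C)=[C:2](N)/[C:3](N)=[CH:1]/C>>C[C:9]1(C)[C:2](N)=[C:3](N)[CH:1]1C`, and the labels name them: C9-C1, C2-C9, C2-C3 and C3-C1. C9-C1 forms between the two outer carbons of the stretch C9, C2, C3, C1, with C9 carrying two methyl groups and C1 carrying one methyl group and a hydrogen. C2-C9 drops to a single bond. C3-C1 drops to a single bond. C2-C3 rises to a double bond, and this double bond joins the two carbons that carry the amino groups. No bond breaks in the drawing: the two double bonds of the reactant become one double bond and one new single bond, and the stretch of four carbons closes to a four-membered ring. C9 ends up with four carbon neighbours, and C1 with three carbon neighbours and a hydrogen.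

The saddle point of this step and the minima on both sides were optimised at B3LYP-D3(BJ)/def2-SVP, and at the saddle point the reacting atoms form a ring of four atoms. Every other level in this account is a single point on those optimised structures. Three questions stand open. How high is the barrier to this ring closure? How far apart do the two minima lie? And how far does each number differ when the energy is taken at another level?

What follows is electronic energy at B3LYP-D3(BJ)/def2-SVP in the gas phase wherever nothing else is named, with each barrier counted from the minimum at the reactant end of the path. The ring closure meets a 36.8 kcal/mol barrier in electronic energy above the minimum at the reactant end of the path at B3LYP-D3(BJ)/def2-SVP in the gas phase. Between the open-chain reactant and the ring the calculation finds a 6.2 kcal/mol reaction energy in electronic energy between the minima at the two ends of the path at B3LYP-D3(BJ)/def2-SVP in the gas phase.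

A single point on the structures just described takes up the same two quantities. For the closure of the ring this single point yields a 40.0 kcal/mol barrier in electronic energy above the minimum at the reactant end of the path at M06-2X/def2-TZVP//B3LYP-D3(BJ)/def2-SVP in the gas phase. For the two ends of the path it yields a 5.6 kcal/mol reaction energy in electronic energy between the minima at the two ends of the path at M06-2X/def2-TZVP//B3LYP-D3(BJ)/def2-SVP in the gas phase. Set against B3LYP-D3(BJ)/def2-SVP, M06-2X/def2-TZVP//B3LYP-D3(BJ)/def2-SVP raises the barrier, counted from the minimum at the reactant end of the path, by 3.2 kcal/mol, both in electronic energy in the gas phase.

One further single point on the same optimised structures remains. The closure of the ring here comes out as a 38.6 kcal/mol barrier in electronic energy above the minimum at the reactant end of the path at ωB97M-V/def2-TZVP//B3LYP-D3(BJ)/def2-SVP in the gas phase. Between reactant and ring stands a 3.8 kcal/mol reaction energy in electronic energy between the minima at the two ends of the path at ωB97M-V/def2-TZVP//B3LYP-D3(BJ)/def2-SVP in the gas phase. Set against B3LYP-D3(BJ)/def2-SVP, ωB97M-V/def2-TZVP//B3LYP-D3(BJ)/def2-SVP raises the barrier, counted from the minimum at the reactant end of the path, by 1.8 kcal/mol, both in electronic energy in the gas phase.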